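Take the bonds to be made and broken in `[CH:9]#[N+:4][S-:1].CO[CH:3]=[CH2:7]>>CO[C@@H:3]1[CH:9]=[N:4][S:1][CH2:7]1`, and keep your eye on the labels as you read. The step drawn here, read from left to right, is a 1,3-dipolar cycloaddition of a nitrile sulfide to an alkene. What is new on the product side? C9-C3 forms, and S1-C7 forms. What is gone? No bond is lost outright: C9-N4 drops from a triple to a double bond, and C3-C7 drops to a single bond. Now the molecules. On the left you have the nitrile sulfide `[CH:9]#[N+:4][S-:1]`, a chain of C9, N4 and S1, with a formal plus charge on N4, a formal minus charge on S1 and one hydrogen on C9. Its partner is the alkene `[CH2:7]=[CH:3]OC`. What sits at its reacting atoms? C3 carries a methoxy group and one hydrogen, and C7 is a methylene end. On the right you have `CO[C@@H:3]1[CH:9]=[N:4][S:1][CH2:7]1`, a molecule with no formal charges and a five-membered ring of three carbons, one nitrogen and one sulfur. There C3 is a stereocentre, drawn with one configuration. Electronic energies in the gas phase are used throughout; each reaction energy is taken between the separate, relaxed molecules of the two sides; the geometries come from B3LYP-D3(BJ)/def2-SVP and stay the same at both levels. At B3LYP-D3(BJ)/def2-SVP this step's reaction energy is -40.5 kcal/mol; at ωB97M-V/def2-TZVP it is -48.0 kcal/mol, a shift of -7.5 kcal/mol. Over 792 counted steps of this class, the median shift is -7.6 kcal/mol and eight of ten fall between -9.4 kcal/mol and -6.3 kcal/mol; this step is among those counted and lies inside that span. Given a further step of the class, the estimate of the reaction energy at ωB97M-V/def2-TZVP is the value at B3LYP-D3(BJ)/def2-SVP less 7.6 kcal/mol, give or take 1.8 kcal/mol, that span's farthest reach from its median; that margin is on the change of level alone. Worked on this step, -40.5 kcal/mol less 7.6 kcal/mol makes -48.1 kcal/mol, where ωB97M-V/def2-TZVP gives -48.0 kcal/mol, 0.1 kcal/mol away, inside the margin.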